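A: What the forecaster could see was the drawn reaction, `C[C:5]1=[CH:6][N:1](C)[CH2:4]1>>C[C:5](/[CH:6]=[N:1]\C)=[CH2:4]`, the changing bonds, the method and the medium. What it could not see was any number from the calculation.

B: Read me the structures.

A: The reactant `C[C:5]1=[CH:6][N:1](C)[CH2:4]1` is a ring of four atoms: N1, C4, C5 and C6. C4 is a methylene group. C5 carries a methyl group, and so does N1. Between reactant and product, C4-N1 breaks. C5-C4 rises to a double bond, C5-C6 drops to a single bond, and C6-N1 rises to a double bond. The product `C=C(C)/C=N\C` is an open chain.

B: How did the forecaster argue toward a barrier?

A: The forecaster reasoned that opening the small ring and conjugating the two new double bonds should give a strong driving force. It thought the methyl group on N1 would help the nitrogen lone pair mix into the breaking bond. The forecaster judged a carbon-nitrogen bond to be weaker than a carbon-carbon bond, so it expected a barrier below that of the all-carbon ring. It reasoned that the end groups would have to rotate, so a real barrier should remain.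

B: And the look of the saddle point?

A: The forecaster pictured the rotation of the ends as partly done and the breaking bond as stretched. It expected a central transition state.

B: Then the calculation. What do bond order and charge mean here?

A: A word on terms: by bond order is meant the Wiberg bond order in the IAO basis, by charge the IAO charge, at B3LYP-D3(BJ)/def2-SVP on the data set's geometries. The saddle point shows C4-N1 at 2.13 Å at the transition state and a C4-N1 bond order of 0.60. On how far that bond has come: C4-N1 has made 40% of its change in bond order.

B: What of the other three bonds in the ring?

A: The calculation gives a C5-C4 bond order of 1.32, a C5-C6 bond order of 1.55 and a C6-N1 bond order of 1.34.

B: Is charge separated across the breaking bond?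

A: The calculation puts -0.22 e on C4 and -0.27 e on N1.

B: Now the energies. By what convention?

A: The convention is this: what follows is electronic energy at B3LYP-D3/TZVP in the gas phase wherever nothing else is named, with each barrier counted from the reactant as the data set optimised it on its own. Bond orders and charges are ours, at B3LYP-D3(BJ)/def2-SVP on the geometries of the RGD1 data set; the energies are that set's own, at B3LYP-D3/TZVP; the set assigned the saddle point to this reaction with a trained classifier, and it reports no path followed from it at a DFT level. For the ring opening the calculation gives a barrier in electronic energy at B3LYP-D3/TZVP in the gas phase (above the reactant as the data set optimised it on its own) that comes to 41.8 kcal/mol.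

B: And the two sides against each other?

A: The calculation gives a -17.9 kcal/mol reaction energy in electronic energy at B3LYP-D3/TZVP in the gas phase (between the molecules of the two sides, each as the data set optimised it on its own). For the back reaction it gives a reverse barrier in electronic energy at B3LYP-D3/TZVP in the gas phase (above the product as the data set optimised it on its own) that comes to 59.7 kcal/mol.

B: Go through the verdicts, one item after another.

A: On the breaking bond: the blind forecast of 2.05 Å for C4-N1 at the transition state was 0.08 Å too short, which counts as a hit. On the position of the saddle point: the blind forecast that the transition state would be central holds: this is a central transition state.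

B: And the height?

A: On the barrier: the blind forecast of 27.0 kcal/mol for the barrier in electronic energy at B3LYP-D3/TZVP in the gas phase (above the reactant as the data set optimised it on its own) was 14.8 kcal/mol too low.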